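`FC(F)[C:5]#[N+:8][S-:3].C[C:6](C)=[CH:4]c1ncco1`

What does the group on C4 do to the barrier when `FC(F)[C:5]#[N+:8][S-:3]` adds across the double bond of `C[C:6](C)=[CH:4]c1ncco1` and of `CC(C)=CC=O`?

In both reactions the reacting unit of the first molecule runs from C5 through N8 to S3, and C5 bears a difluoromethyl group. The alkene has its double bond between C6 and C4. C6 bears two methyl groups, while C4 bears one hydrogen and the group that varies: oxazol-2-yl in `C[C:6](C)=[CH:4]c1ncco1` and formyl in `C[C:6](C)=[CH:4]C=O`. C5-C6 and S3-C4 form, C5-N8 drops to a double bond, and C6-C4 drops to a single bond. The change sits directly on C4, an atom that gains a bond. The methyl groups on C6 and the whole of the first molecule are the same in both members.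

From the structures one would expect the barrier to depend on how strongly the alkene accepts electrons from the other molecule. The forecaster judged the formyl group to be a strong acceptor conjugated directly with the double bond. It thought the oxazol-2-yl group would pull clearly less on the alkene because its ring would spread the electron deficiency and its oxygen would donate back. The forecaster concluded that the formyl member would have the lower barrier, and it guessed the size of the gap between the two.

Barriers are counted from the separated molecules; unless something else is named they are given in electronic energy, in the gas phase, at ωB97M-V/def2-TZVP//B3LYP-D3(BJ)/def2-SVP. The blind forecast that the formyl member would have the lower barrier holds: the barrier in electronic energy above the separated molecules at ωB97M-V/def2-TZVP//B3LYP-D3(BJ)/def2-SVP in the gas phase for the oxazol-2-yl member, 8.9 kcal/mol, is higher than that for the formyl member, 7.7 kcal/mol. As to the size of the difference, the blind forecast of 2.5 kcal/mol for the gap by which the formyl member would lie below the other, both barriers taken in electronic energy above the separated molecules at ωB97M-V/def2-TZVP//B3LYP-D3(BJ)/def2-SVP in the gas phase, came out 1.3 kcal/mol too large, which counts as a hit. In the calculation, the barrier in electronic energy above the separated molecules at ωB97M-V/def2-TZVP//B3LYP-D3(BJ)/def2-SVP in the gas phase of the oxazol-2-yl member lies 1.2 kcal/mol above that of the formyl member.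

Now to the transition states of the two members. By bond order is meant the Wiberg bond order in the IAO basis, by charge the IAO charge, at B3LYP-D3(BJ)/def2-SVP. The transition state is early in both members. The changed group stands on C4. The next bond to ask about is S3-C4. S3-C4 at the transition state of the formyl member, 2.82 Å, is shorter than that bond at the transition state of the oxazol-2-yl member, 2.92 Å. The two atoms of that bond carry charges as well: the charge on S3 at the transition state of the formyl member, 0.12 e, is more positive than that at the transition state of the oxazol-2-yl member, 0.05 e, and the charge on C4 at the transition state of the oxazol-2-yl member, -0.17 e, is more positive than that at the transition state of the formyl member, -0.20 e.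

The other new bond, C5-C6, lies on the side of the two methyl groups. Here the two members are about the same in the C5-C6 distance, the charge on C5 and the charge on C6, all at the transition state. Where the step ends, the reaction energy in electronic energy between the separate, relaxed molecules of the two sides at ωB97M-V/def2-TZVP//B3LYP-D3(BJ)/def2-SVP in the gas phase for the formyl member, -56.6 kcal/mol, and that for the oxazol-2-yl member, -56.3 kcal/mol, are about the same. One more pair of barriers remains: the barrier in electronic energy above the separated molecules at B3LYP-D3(BJ)/def2-SVP in the gas phase for the formyl member, 2.2 kcal/mol, and that for the oxazol-2-yl member, 2.0 kcal/mol, are about the same.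

Does a bond length at the transition state go along with the barrier in this pair?

In this pair the lower barrier in electronic energy above the separated molecules at ωB97M-V/def2-TZVP//B3LYP-D3(BJ)/def2-SVP in the gas phase goes with the shorter S3-C4 distance at the transition state.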